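Look at the ring of atoms in which the bonds change, and start from the drawing: `c1csc([C:5]#[N+:7][O-:4])c1.N#C[C:3]#[C:8]C#N>>N#C[c:3]1[c:5](-c2cccs2)[n:7][o:4][c:8]1C#N`. At the saddle point the reacting atoms form a ring of five atoms: C5, N7, O4, C8 and C3. As drawn, from left to right, this step is a 1,3-dipolar cycloaddition of a nitrile oxide to an alkyne.

What can you read off the left side? C5 carries the thiophene ring and stands in a triple bond to N7, and N7 carries O4. N7 has a formal plus charge, O4 a formal minus charge. In the partner, C3 and C8 are joined by a triple bond, and each of these two carbons carries a cyano group. And the right side? C5-C3 is a new bond and O4-C8 is a new bond, so two bonds form and the drawn product holds a ring of five atoms. The thiophene ring stays on C5, and the cyano groups stay on C3 and C8.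

Now the open questions. How high does the saddle point stand above the two separated molecules? How far below them lies the product? And how far does each number differ from level to level? The saddle point and the minima on both sides were optimised at B3LYP-D3(BJ)/def2-SVP, and every other level you meet today is a single point on those geometries.

One convention, said once: unless something else is named, barriers are counted from the separated molecules and given in electronic energy, in the gas phase, at B3LYP-D3(BJ)/def2-SVP.

What does the geometry's own level give you? The calculation arrives at a barrier of 7.3 kcal/mol at B3LYP-D3(BJ)/def2-SVP in the gas phase, in electronic energy, above the separated molecules. For the step from left to right it has a reaction energy of -74.3 kcal/mol at B3LYP-D3(BJ)/def2-SVP in the gas phase, in electronic energy, between the separate, relaxed molecules of the two sides.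

Which level comes next? The same geometries then carry a barrier of 14.6 kcal/mol at B3LYP/def2-SVP//B3LYP-D3(BJ)/def2-SVP in the gas phase, in electronic energy, above the separated molecules. The step there comes with a reaction energy of -67.1 kcal/mol at B3LYP/def2-SVP//B3LYP-D3(BJ)/def2-SVP in the gas phase, in electronic energy, between the separate, relaxed molecules of the two sides. At B3LYP-D3(BJ)/def2-SVP, in electronic energy, the D3(BJ) dispersion term lowers the barrier, counted from the separated molecules, by 7.3 kcal/mol.

Now a further level. What do you find? On those geometries you meet a barrier of 8.7 kcal/mol at B3LYP-D3(BJ)/def2-TZVP//B3LYP-D3(BJ)/def2-SVP in the gas phase, in electronic energy, above the separated molecules. Its companion for the whole step is a reaction energy of -70.5 kcal/mol at B3LYP-D3(BJ)/def2-TZVP//B3LYP-D3(BJ)/def2-SVP in the gas phase, in electronic energy, between the separate, relaxed molecules of the two sides. Set against B3LYP-D3(BJ)/def2-SVP, B3LYP-D3(BJ)/def2-TZVP//B3LYP-D3(BJ)/def2-SVP raises the barrier, counted from the separated molecules, by 1.4 kcal/mol; both barriers are in electronic energy in the gas phase.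

Two other functionals remain, each on the same geometries and each with the basis set you have just met. The first of them brings a barrier of 13.1 kcal/mol at M06-2X/def2-TZVP//B3LYP-D3(BJ)/def2-SVP in the gas phase, in electronic energy, above the separated molecules. For the step it has a reaction energy of -77.3 kcal/mol at M06-2X/def2-TZVP//B3LYP-D3(BJ)/def2-SVP in the gas phase, in electronic energy, between the separate, relaxed molecules of the two sides. Set against B3LYP-D3(BJ)/def2-SVP, M06-2X/def2-TZVP//B3LYP-D3(BJ)/def2-SVP raises the barrier, counted from the separated molecules, by 5.8 kcal/mol; both barriers are in electronic energy in the gas phase.

And the other one? There the calculation has a barrier of 12.4 kcal/mol at ωB97X-D/def2-TZVP//B3LYP-D3(BJ)/def2-SVP in the gas phase, in electronic energy, above the separated molecules. The step comes with a reaction energy of -78.8 kcal/mol at ωB97X-D/def2-TZVP//B3LYP-D3(BJ)/def2-SVP in the gas phase, in electronic energy, between the separate, relaxed molecules of the two sides. Set against B3LYP-D3(BJ)/def2-SVP, ωB97X-D/def2-TZVP//B3LYP-D3(BJ)/def2-SVP raises the barrier, counted from the separated molecules, by 5.1 kcal/mol; both barriers are in electronic energy in the gas phase.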